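Look at what hangs on the reacting atoms in `COC(=O)[C:7]1([C:1](=[O:8])[N-:2][Br:4])CC1>>COC(=O)[C:7]1([N:2]=[C:1]=[O:8])CC1.[Br-:4]`. The drawing has a three-membered carbon ring. One ring carbon, C7, carries the ester group and the amide carbon C1. C1 bears O8 and N2, and N2 holds the negative charge and Br4.

As drawn, from left to right, this step is a Hofmann rearrangement of an N-haloamide anion to an isocyanate and a halide ion.

Reading across the arrow, C7-N2 forms, while C7-C1 breaks and N2-Br4 breaks. C1-N2 rises to a double bond. So the ring carbon has to swap its partner from carbon to nitrogen, and the bromine has to go off as bromide. Does the bromine leave first, does C7 move first, or do both go in one motion? And where does the negative charge sit on the way?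

The bond orders are of Wiberg's kind, in the IAO basis and the charges are IAO charges, at B3LYP-D3(BJ)/ma-def2-SVP (with p functions on hydrogen). The optimised saddle structure shows lengths of 1.97 Å for C7-N2 and 1.67 Å for C7-C1 and 2.58 Å for N2-Br4 at the transition state. For comparison, the end structures have C7-C1 at 1.54 Å at the reactant end of the path and N2-Br4 at 1.95 Å, with C7-N2 at 1.42 Å at the product end of the path.

How far has each bond come? N2-Br4 stands at 67% of its change in bond order at the transition state. On the carbon side, C7-N2 stands at 32% of its change in bond order, and C7-C1 stands at 34% of its change in bond order. Along the path C7-N2 lags behind N2-Br4, and along the path C7-C1 lags behind N2-Br4. Along the path C7-C1 and C7-N2 change together. The path has a single stage. On average the three forming and breaking bonds stand at 44% of their change in bond order at the transition state, and this is a central transition state.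

Now the charge. The calculation has N2 with a charge of -0.57 e at the reactant end of the path and Br4 with a charge of -0.09 e, then N2 with a charge of -0.33 e at the transition state and Br4 with a charge of -0.73 e.

What of C1, the carbon that C7 moves away from? Its bonds to nitrogen and oxygen show a C1-N2 bond order of 1.68 and a C1-O8 bond order of 1.61.

How high is the climb to this point? Unless something else is named, an energy here is an electronic energy at ωB97X-D/def2-TZVP on geometries from B3LYP-D3(BJ)/ma-def2-SVP (with p functions on hydrogen) in a conductor-like polarizable continuum model of water and a barrier is counted from the reactant at its lowest located minimum; the geometries were optimised in that medium too. The calculation gives a barrier of 21.1 kcal/mol at ωB97X-D/def2-TZVP//B3LYP-D3(BJ)/ma-def2-SVP (with p functions on hydrogen) in a conductor-like polarizable continuum model of water, in electronic energy, above the reactant at its lowest located minimum.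

And where does the step end? It comes out at a reaction energy of -40.7 kcal/mol at ωB97X-D/def2-TZVP//B3LYP-D3(BJ)/ma-def2-SVP (with p functions on hydrogen) in a conductor-like polarizable continuum model of water, in electronic energy, between the separate, relaxed molecules of the two sides.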